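`[N-:9]=[N+:1]=[O:8].COC[CH:5]=[CH2:7]>>COC[C@@H:5]1[O:8][N:1]=[N:9][CH2:7]1`

`[N-:9]=[N+:1]=[O:8].CC(C)(C)[CH:5]=[CH2:7]>>CC(C)(C)[C@H:5]1[O:8][N:1]=[N:9][CH2:7]1`

Read from left to right, both reactions drawn here are of one class: each is a 1,3-dipolar cycloaddition of nitrous oxide to an alkene.

The single change between the two drawings is the group on C5: the methoxymethyl member carries a methoxymethyl group there, and the tert-butyl member carries a tert-butyl group. This group sits directly on a reacting atom, one that gains a bond. The rest of the drawing is common to both members. Nitrous oxide is a linear chain of three atoms, N9, N1 and O8, with a positive formal charge on the middle atom N1 and a negative one on the end atom N9. Its partner in each reaction is a terminal alkene, with C5 and C7 as the two double-bond carbons and C7 as the methylene end. Two bonds form, O8-C5 and N9-C7. C5-C7 drops to a single bond, and O8-N1 drops to a single bond. Each product is a ring of five atoms, C5, O8, N1, N9 and C7, with a double bond between the two nitrogens, and the changed group stands on ring carbon C5.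

Gaps of 1.0 kcal/mol or less are left uncalled; either member's barrier starts from the separated molecules; the kind of energy and the level stay the same throughout: electronic energy, at B3LYP-D3(BJ)/def2-SVP; both media use one set of geometries, optimised in the gas phase.

In the gas phase one finds a barrier of 23.2 kcal/mol for the methoxymethyl member and of 21.6 kcal/mol for the tert-butyl member; the tert-butyl member's is the lower by 1.6 kcal/mol.

The barriers in a conductor-like polarizable continuum model of acetonitrile are 23.4 kcal/mol for the methoxymethyl member and 21.6 kcal/mol for the tert-butyl member; the gap is 1.8 kcal/mol, and the lower barrier is the tert-butyl member's.

Set against the gas phase, the conductor-like model of acetonitrile moves the methoxymethyl member's barrier by +0.2 kcal/mol and the tert-butyl member's by 0.0 kcal/mol; taken as the tert-butyl member's barrier less the methoxymethyl member's, the gap is -1.6 kcal/mol in the gas phase and -1.8 kcal/mol in the conductor-like model of acetonitrile, a move of 0.2 kcal/mol.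

Over 245 counted pairs, made of 216 reactions of this class, the same change of medium moves a barrier by 0.4 kcal/mol in the median and a pair's gap by 0.5 kcal/mol, sizes without sign; eight of ten gaps move by 1.0 kcal/mol or less; of the 136 pairs whose gap is called in the gas phase, the order in the conductor-like model of acetonitrile is the same in 122, the reverse in none and too close to call in 14; the class's count takes in this pair too.

Should a further pair of this class come up, the estimate of the gap in the conductor-like model of acetonitrile is the gap in the gas phase, to within 1.0 kcal/mol in eight cases of ten; a single barrier moves no further here than a gap: 0.4 kcal/mol in the median against 0.5 kcal/mol; these numbers are on the change of medium alone, not on how true the continuum model is.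

This pair's gap moves by 0.2 kcal/mol, within the allowance of 1.0 kcal/mol; the pair's order holds: the tert-butyl member has the lower barrier in the gas phase and in the conductor-like model of acetonitrile.

How often such an estimate holds was counted on some computed cases of the class; for further cases it may hold less often.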